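What can be read off the drawing, before any energy is asked for? In `N#Cc1ccc([N:7]=[N+:9]=[N-:2])cc1.C[CH:1]=[CH2:8]>>C[C@H:1]1[N:2]=[N:9][N:7](c2ccc(C#N)cc2)[CH2:8]1` the azide has its aryl ring on N7, with a cyano group para on that ring, and the alkene has a methyl group on C1, while C8 carries only hydrogens. The second member, `N#Cc1ccc([N:7]=[N+:9]=[N-:2])cc1.O=C[CH:1]=[CH2:8]>>N#Cc1ccc([N:7]2[N:9]=[N:2][C@@H:1](C=O)[CH2:8]2)cc1`, has a formyl group on C1 and is otherwise the same. The changed group therefore sits directly on an atom that gains a bond. Two bonds form, N7-C8 and N2-C1. C8-C1 and N7-N9 each drop to a single bond, and a ring of five atoms closes.

What should the change do to the barrier? The forecaster reasoned that the formyl group would give the alkene a low-lying empty orbital. It reasoned that the filled orbital of the azide would meet this orbital in a good match, and that the polarized alkene would invite a polar transition state. The methyl group was thought to be only mildly donating, with neither strong polarization nor a notable orbital match to offer. The forecaster concluded that the formyl member would have the lower barrier, and it guessed a size for that gap.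

For the numbers, the level is ωB97M-V/def2-TZVP//B3LYP-D3(BJ)/def2-SVP in the gas phase, the energies are given in electronic energy and a barrier is counted from the separated molecules, unless something else is named. On the direction of the effect, the blind forecast that the formyl member would have the lower barrier holds: the barrier in electronic energy above the separated molecules at ωB97M-V/def2-TZVP//B3LYP-D3(BJ)/def2-SVP in the gas phase for the methyl member, 19.6 kcal/mol, is higher than that for the formyl member, 17.2 kcal/mol. The blind forecast of 4.0 kcal/mol for the gap by which the formyl member would lie below the other, both barriers taken in electronic energy above the separated molecules at ωB97M-V/def2-TZVP//B3LYP-D3(BJ)/def2-SVP in the gas phase, came out 1.6 kcal/mol too large, which counts as a hit. Stated from one member to the other, the barrier in electronic energy above the separated molecules at ωB97M-V/def2-TZVP//B3LYP-D3(BJ)/def2-SVP in the gas phase of the formyl member lies 2.4 kcal/mol below that of the methyl member.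

That is an energy and nothing more, and a sceptic wants to see the structures behind it. What has to be known next is how each transition state looks. In both, the reacting atoms form a ring of five atoms. C1 carries the group that was changed. What distance does its new bond to N2 show? N2-C1 at the transition state of the formyl member, 2.25 Å, is longer than that bond at the transition state of the methyl member, 2.12 Å. The other new bond ends on the neighbouring atom, C8. What of that one? N7-C8 at the transition state of the formyl member, 2.06 Å, is shorter than that bond at the transition state of the methyl member, 2.19 Å.

How do the two distances stand within each member? N7-C8 at the transition state of the methyl member, 2.19 Å, is longer than N2-C1, 2.12 Å. Turning to the other member, N7-C8 at the transition state of the formyl member, 2.06 Å, is shorter than N2-C1, 2.25 Å.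

Distances alone leave open how far the bonds have come, and how evenly. Here bond orders are Wiberg bond orders in the IAO basis, at B3LYP-D3(BJ)/def2-SVP. Across the pair, the two members are about the same in the mean share of their change in bond order that the two forming bonds have made and the synchronicity, all at the transition state. As for the position on the path, the transition state is early in both members.

Where does each step end? The reaction energy in electronic energy between the separate, relaxed molecules of the two sides at ωB97M-V/def2-TZVP//B3LYP-D3(BJ)/def2-SVP in the gas phase for the formyl member, -28.6 kcal/mol, is higher than that for the methyl member, -32.8 kcal/mol.

Does the order of the two barriers hang on the energy method? The barrier in electronic energy above the separated molecules at B3LYP-D3(BJ)/def2-SVP in the gas phase for the methyl member, 13.1 kcal/mol, is higher than that for the formyl member, 10.9 kcal/mol.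

Does the N7-C8 distance at the transition state go along with the barrier here?

In this pair the lower barrier in electronic energy above the separated molecules at ωB97M-V/def2-TZVP//B3LYP-D3(BJ)/def2-SVP in the gas phase goes with the shorter N7-C8 distance at the transition state.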